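Both members start from the same pyrone, `O=c1o[cH:5][cH:1][cH:8][c:6]1C(F)(F)F`. Its trifluoromethyl group sits on C6, an atom that gains a bond, and the ring oxygen sits on C5, the other pyrone atom that gains one. The partner is an alkyne: `[CH:2]#[C:3]C(F)(F)F` in the trifluoromethyl member, `[CH:2]#[CH:3]` in the hydrogen member. The varied group stands on C3, itself a reacting atom. Drawn in full, the trifluoromethyl member runs `O=c1o[cH:5][cH:1][cH:8][c:6]1C(F)(F)F.FC(F)(F)[C:3]#[CH:2]>>O=C1O[C@H:5]2[CH:1]=[CH:8][C@:6]1(C(F)(F)F)[CH:2]=[C:3]2C(F)(F)F`. Two bonds form, C6-C2 and C5-C3, and a bridged lactone closes.

What should the varied group do to the barrier? The forecaster reasoned that the ring carbonyl and the trifluoromethyl group would leave the pyrone electron-poor, and that this would tell against a further electron-poor partner. It argued that a trifluoromethyl group on the alkyne would lower the empty pi orbitals and polarize the triple bond. The bare alkyne should be a reluctant partner with no activation at all. The forecaster judged that this activation would outweigh the mismatch, and it expected the trifluoromethyl member to have the lower barrier, by a gap it named in advance.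

The level is ωB97M-V/def2-TZVP//B3LYP-D3(BJ)/def2-SVP in the gas phase and the energies are given in electronic energy, unless something else is named; a barrier is counted from the separated molecules. The blind forecast that the trifluoromethyl member would have the lower barrier holds: the barrier in electronic energy above the separated molecules at ωB97M-V/def2-TZVP//B3LYP-D3(BJ)/def2-SVP in the gas phase for the trifluoromethyl member, 18.9 kcal/mol, is lower than that for the hydrogen member, 22.2 kcal/mol. On the size of the difference, the blind forecast of 2.0 kcal/mol for the gap by which the trifluoromethyl member would lie below the other, both barriers taken in electronic energy above the separated molecules at ωB97M-V/def2-TZVP//B3LYP-D3(BJ)/def2-SVP in the gas phase, came out 1.3 kcal/mol too small, which counts as a hit.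

Between the two members, the barrier in electronic energy above the separated molecules at ωB97M-V/def2-TZVP//B3LYP-D3(BJ)/def2-SVP in the gas phase of the trifluoromethyl member lies 3.3 kcal/mol below that of the hydrogen member.

What happens at each transition state? The varied group stands on C3. The bond to ask about is C5-C3, then C6-C2. By bond order is meant the Wiberg bond order in the IAO basis, at B3LYP-D3(BJ)/def2-SVP. At the transition state of the trifluoromethyl member, C5-C3 and C6-C2 are about equally far along. How do the two members compare in the progress of these bonds? The two members are about the same in the mean share of their change in bond order that the two forming bonds have made, the share of its change in bond order that C6-C2 has made and the share of its change in bond order that C5-C3 has made, all at the transition state.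

How evenly do the two bonds change? The trifluoromethyl member shows a synchronicity of 0.95 at the transition state of the trifluoromethyl member, and the hydrogen member shows a synchronicity of 0.90 at the transition state of the hydrogen member. On the position of the saddle point along the path, the transition state is early in both members.

Where does the step end? Both paths close on the bridged lactone, with C8-C1 and C2-C3 each drawn as a double bond. The reaction energy in electronic energy between the separate, relaxed molecules of the two sides at ωB97M-V/def2-TZVP//B3LYP-D3(BJ)/def2-SVP in the gas phase for the hydrogen member, -40.6 kcal/mol, is higher than that for the trifluoromethyl member, -45.9 kcal/mol.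

One pair of barriers remains. The barrier in electronic energy above the separated molecules at B3LYP-D3(BJ)/def2-SVP in the gas phase for the hydrogen member, 17.9 kcal/mol, is higher than that for the trifluoromethyl member, 14.3 kcal/mol.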